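`Brc1ccc([C@H:2]2[CH:1]=[CH:5][CH2:6]2)cc1`

What happens to the ring-opening barrier of a cyclobutene when the group on C2 is 4-bromophenyl in one molecule and benzyl in the other?

Good question, and we can start with the drawings, before any energy comes in. The two reactants are `Brc1ccc([C@H:2]2[CH:1]=[CH:5][CH2:6]2)cc1` and `[CH:5]1=[CH:1][C@H:2](Cc2ccccc2)[CH2:6]1`. Both are cyclobutenes. Each carries its one group on C2, and C6 is the ring methylene. In the step itself, C2-C6 breaks, C2-C1 rises to a double bond, C5-C6 rises to a double bond and C1-C5 drops to a single bond. The group that varies therefore sits directly on an atom that loses a bond. In the 4-bromophenyl member the phenyl ring is bonded to C2 itself. In the benzyl member a methylene stands between that ring and C2.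

What would one expect from these structures alone? The forecaster pictured a ring bonded directly to C2 overlapping with the incipient p orbital on that carbon. It reasoned that this overlap would lower the barrier. The forecaster assumed that the bromine would leave the group behaving essentially as a phenyl. The methylene of the benzyl group should break the conjugation, and the forecaster thought that group would act as an ordinary alkyl substituent. The forecaster concluded that the 4-bromophenyl member would have the lower barrier, and it guessed a definite size for the gap.

Unless something else is named, an energy here is an electronic energy at ωB97M-V/def2-TZVP on geometries from B3LYP-D3(BJ)/def2-SVP in the gas phase, and a barrier is counted from the reactant at its lowest located minimum. On the order of the two members, the blind forecast that the 4-bromophenyl member would have the lower barrier holds: the barrier in electronic energy above the reactant at its lowest located minimum at ωB97M-V/def2-TZVP//B3LYP-D3(BJ)/def2-SVP in the gas phase for the 4-bromophenyl member, 31.3 kcal/mol, is lower than that for the benzyl member, 35.7 kcal/mol. The blind forecast of 3.0 kcal/mol for the gap by which the 4-bromophenyl member would lie below the other, both barriers taken in electronic energy above the reactant at its lowest located minimum at ωB97M-V/def2-TZVP//B3LYP-D3(BJ)/def2-SVP in the gas phase, came out 1.4 kcal/mol too small, which counts as a hit. Set side by side, the barrier in electronic energy above the reactant at its lowest located minimum at ωB97M-V/def2-TZVP//B3LYP-D3(BJ)/def2-SVP in the gas phase of the 4-bromophenyl member lies 4.4 kcal/mol below that of the benzyl member.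

Now to each transition state. The change sits on C2, and the bond to ask about is C2-C6. One convention for what comes next: by bond order is meant the Wiberg bond order in the IAO basis, by charge the IAO charge, at B3LYP-D3(BJ)/def2-SVP. For that bond and the two atoms at its ends, the two members are about the same in the share of its change in bond order that C2-C6 has made, the charge on C2 and the charge on C6, all at the transition state. Each saddle point also has its place between reactant and product, and the transition state is central in both members.

The step ends at an open-chain diene in both cases, `C=C/C=C/c1ccc(Br)cc1` and `C=C/C=C/Cc1ccccc1`. At that end of the step, the reaction energy in electronic energy between the separate, relaxed molecules of the two sides at ωB97M-V/def2-TZVP//B3LYP-D3(BJ)/def2-SVP in the gas phase for the benzyl member, -9.8 kcal/mol, is higher than that for the 4-bromophenyl member, -11.7 kcal/mol. Finally, set the earlier gap beside this comparison: the barrier in electronic energy above the reactant at its lowest located minimum at B3LYP-D3(BJ)/def2-SVP in the gas phase for the 4-bromophenyl member, 27.3 kcal/mol, is lower than that for the benzyl member, 33.4 kcal/mol.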